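`[OH+]=C([C:1](F)=[CH2:7])[C:2](Cl)=[CH2:9]`

Which bonds have to be made and broken among C7, C9, C1 and C2 in `[OH+]=C([C:1](F)=[CH2:7])[C:2](Cl)=[CH2:9]>>OC1=[C:2](Cl)[CH2:9][CH2:7][C+:1]1F`? As drawn, from left to right, this step is a Nazarov cyclisation. Start on the left, with what you have in hand. The reactant is a protonated ketone, and its carbon skeleton is an open chain of five atoms. The central carbon is drawn with a double bond to oxygen, and that oxygen bears a hydrogen and the formal positive charge. What hangs on that central carbon? Two arms, one on each side. On one side stands C1, which bears a fluorine atom and a double bond to the methylene end C7. On the other side stands C2, which bears a chlorine atom and a double bond to the methylene end C9. So the two halogens sit on the inner carbons of the arms, and the two outer carbons carry hydrogen alone.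

What has to change? One bond forms: C7-C9 joins the two methylene ends. Compare the two sides and you find that no bond breaks outright, because every atom keeps the neighbours it had. C7-C1 drops to a single bond, and C2-C9 drops to a single bond.

What is new on the right? A five-membered ring, made of C1, C7, C9, C2 and the carbon with the oxygen. That oxygen is now a neutral hydroxyl group on a single bond. Its carbon has a new double bond to C2, which keeps its chlorine. C1 keeps its fluorine and now bears the formal positive charge.

Both barriers are electronic energies in the gas phase, counted from the reactant at its lowest located minimum, on geometries from B3LYP-D3(BJ)/def2-SVP. The barrier of this step: 19.1 kcal/mol at B3LYP-D3(BJ)/def2-SVP; 16.9 kcal/mol at B3LYP-D3(BJ)/def2-TZVP; the move, -2.2 kcal/mol. Over 133 steps of the class, computed alike, that change has a median of -0.4 kcal/mol; its middle eight tenths run from -1.4 kcal/mol to +0.2 kcal/mol: this step lies under the lower end of that span. A small median move, -0.4 kcal/mol: what counts on a next step of this class computed alike is the allowance, 1.0 kcal/mol around the barrier at B3LYP-D3(BJ)/def2-SVP with the median added: it held in eight of ten or more of these steps. For this step the sum did not come within the allowance: 18.7 kcal/mol, 1.8 kcal/mol from its barrier at B3LYP-D3(BJ)/def2-TZVP; without the median added the miss is 2.2 kcal/mol; this step is one of the 133 steps counted.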